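In `O=C[C@H]1[C@H](C(F)(F)F)[C@@H:5]2[C:7](=O)[O:3][C@H:9]1[CH:4]=[CH:1]2>>O=[C:7]=[O:3].O=C[C@H]1[C@H](C(F)(F)F)[CH:5]=[CH:1][CH:4]=[CH:9]1` two bonds have to break, C5-C7 and C9-O3. No bond forms between atoms that stood apart; what gets made are double bonds along links that already exist. C5-C1 rises to a double bond. C4-C9 rises to a double bond. C1-C4 drops to a single bond. O3-C7 rises to a double bond. The bridge through C7 and O3 leaves as carbon dioxide. The six-membered carbon ring remains, with the trifluoromethyl group and the aldehyde group on the two ring carbons between C5 and C9.

The step drawn here, read from left to right, is a retro-Diels-Alder loss of carbon dioxide from the bicyclic adduct of a 2-pyrone and an alkene.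

The saddle point and the minima on both sides were optimised at B3LYP-D3(BJ)/def2-SVP, and every other level below is a single point on those geometries. How high is the barrier at the geometry's own level, and what does each other level give for it?

The setting, unless another is named: electronic energy, B3LYP-D3(BJ)/def2-SVP, the gas phase, with a barrier measured from the reactant at its lowest located minimum. For the geometry's own level, the calculation gives a barrier of 32.9 kcal/mol above the reactant at its lowest located minimum, in electronic energy at B3LYP-D3(BJ)/def2-SVP in the gas phase. The step as a whole comes with a reaction energy that comes to -4.8 kcal/mol between the separate, relaxed molecules of the two sides, in electronic energy at B3LYP-D3(BJ)/def2-SVP in the gas phase.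

What does M06-2X/6-311+G(d,p) give for the barrier? On those geometries it returns a barrier of 40.0 kcal/mol above the reactant at its lowest located minimum, in electronic energy at M06-2X/6-311+G(d,p)//B3LYP-D3(BJ)/def2-SVP in the gas phase. Over the whole step it finds a reaction energy that comes to -4.8 kcal/mol between the separate, relaxed molecules of the two sides, in electronic energy at M06-2X/6-311+G(d,p)//B3LYP-D3(BJ)/def2-SVP in the gas phase. With B3LYP-D3(BJ)/def2-SVP as the reference, M06-2X/6-311+G(d,p)//B3LYP-D3(BJ)/def2-SVP gives a barrier, counted from the reactant at its lowest located minimum, that is 7.1 kcal/mol higher, in electronic energy in the gas phase.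

Another basis set comes next: what does M06-2X/def2-TZVP give? Here the computed figure is a barrier of 40.5 kcal/mol above the reactant at its lowest located minimum, in electronic energy at M06-2X/def2-TZVP//B3LYP-D3(BJ)/def2-SVP in the gas phase. For the loss of carbon dioxide as a whole there is a reaction energy that comes to -5.7 kcal/mol between the separate, relaxed molecules of the two sides, in electronic energy at M06-2X/def2-TZVP//B3LYP-D3(BJ)/def2-SVP in the gas phase. With B3LYP-D3(BJ)/def2-SVP as the reference, M06-2X/def2-TZVP//B3LYP-D3(BJ)/def2-SVP gives a barrier, counted from the reactant at its lowest located minimum, that is 7.6 kcal/mol higher, in electronic energy in the gas phase.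

Then a different functional: what does PBE0-D3(BJ)/def2-TZVP give? On the same geometries it yields a barrier of 36.7 kcal/mol above the reactant at its lowest located minimum, in electronic energy at PBE0-D3(BJ)/def2-TZVP//B3LYP-D3(BJ)/def2-SVP in the gas phase. The step as a whole now comes with a reaction energy that comes to -3.0 kcal/mol between the separate, relaxed molecules of the two sides, in electronic energy at PBE0-D3(BJ)/def2-TZVP//B3LYP-D3(BJ)/def2-SVP in the gas phase. With B3LYP-D3(BJ)/def2-SVP as the reference, PBE0-D3(BJ)/def2-TZVP//B3LYP-D3(BJ)/def2-SVP gives a barrier, counted from the reactant at its lowest located minimum, that is 3.8 kcal/mol higher, in electronic energy in the gas phase.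

Two levels remain. What does ωB97X-D/def2-TZVP give? On those geometries it has a barrier of 38.4 kcal/mol above the reactant at its lowest located minimum, in electronic energy at ωB97X-D/def2-TZVP//B3LYP-D3(BJ)/def2-SVP in the gas phase. Over the whole step the computed figure is a reaction energy that comes to -8.2 kcal/mol between the separate, relaxed molecules of the two sides, in electronic energy at ωB97X-D/def2-TZVP//B3LYP-D3(BJ)/def2-SVP in the gas phase. With B3LYP-D3(BJ)/def2-SVP as the reference, ωB97X-D/def2-TZVP//B3LYP-D3(BJ)/def2-SVP gives a barrier, counted from the reactant at its lowest located minimum, that is 5.5 kcal/mol higher, in electronic energy in the gas phase.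

And what does ωB97M-V/def2-TZVP give, as the last of the single points? On the same geometries it returns a barrier of 40.0 kcal/mol above the reactant at its lowest located minimum, in electronic energy at ωB97M-V/def2-TZVP//B3LYP-D3(BJ)/def2-SVP in the gas phase. The two sides of the step stand at a reaction energy that comes to -4.0 kcal/mol between the separate, relaxed molecules of the two sides, in electronic energy at ωB97M-V/def2-TZVP//B3LYP-D3(BJ)/def2-SVP in the gas phase. With B3LYP-D3(BJ)/def2-SVP as the reference, ωB97M-V/def2-TZVP//B3LYP-D3(BJ)/def2-SVP gives a barrier, counted from the reactant at its lowest located minimum, that is 7.1 kcal/mol higher, in electronic energy in the gas phase.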